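Start with what is drawn. The reactant `O=[C:6]1[O:9][NH:4][CH2:3]1` is a ring of four atoms: the carbonyl carbon C6, the ring oxygen O9, the nitrogen N4 and the methylene carbon C3. C6 carries an oxygen outside the ring, joined to it by a double bond. N4 carries one hydrogen and sits between O9 and C3. C3 carries two hydrogens and is joined to C6. The products are `[CH2:3]=[NH:4]` and `O=[C:6]=[O:9]`. To get there, C3-C6 breaks and N4-O9 breaks. C3-N4 rises to a double bond, and C6-O9 rises to a double bond. So the ring is cut across into its two opposite sides, and each side leaves as a small molecule of its own.

What would one expect from these structures alone? The forecaster reasoned that a clean, even cut across such a ring should be unfavourable. It therefore expected the two ring bonds to give way unevenly, yet in one stage with no resting place in between. The forecaster judged N4-O9 to be the weakest bond of the ring, since it would join two electronegative atoms with lone pairs side by side. It reasoned that the electron pair of this bond could settle on O9, where the carbonyl group next door should help to spread the charge over two oxygens. Opening C3-C6 at the outset would, in the forecaster's view, put negative charge on carbon atoms poorly suited to carry it, so this bond was expected to change after N4-O9. The forecaster thought that the release of carbon dioxide should pull the transition state toward the reactant side, but it reasoned that the stretching needed in both bonds would keep it central. The weak bond between nitrogen and oxygen should, the forecaster argued, keep the barrier moderate.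

Now follow the path. Two conventions come before the numbers: the level is B3LYP-D3(BJ)/def2-SVP in the gas phase and the energies are given in electronic energy, unless something else is named; a barrier is counted from the minimum at the reactant end of the path. Also, the bond orders are of Wiberg's kind, in the IAO basis and the charges are IAO charges.

The place to look at is the top of the climb, where both ring bonds are stretched. In the calculation, 47% into the stretch of the path in which the bonds change, the electronic energy at B3LYP-D3(BJ)/def2-SVP in the gas phase stands at 30.5 kcal/mol above the minimum at the reactant end of the path; C3-C6 is 1.73 Å long (bond order 0.60), N4-O9 is 2.04 Å long (0.35). For the ring opening the optimised structures give a barrier of 30.5 kcal/mol in electronic energy above the minimum at the reactant end of the path at B3LYP-D3(BJ)/def2-SVP in the gas phase. A single-point energy on the same geometries yields a barrier of 38.2 kcal/mol in electronic energy above the minimum at the reactant end of the path at ωB97M-V/def2-TZVP//B3LYP-D3(BJ)/def2-SVP in the gas phase. On the height: the blind forecast of 30.0 kcal/mol for the barrier in electronic energy above the minimum at the reactant end of the path at B3LYP-D3(BJ)/def2-SVP in the gas phase came out 0.5 kcal/mol too low, which counts as a hit.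

Where on the path does this top lie? The blind forecast that the transition state would be central holds: judged by how far the bond changes have come, the transition state is central.

Next, the question of how the two breaking bonds stand relative to one another. The forecast that N4-O9 would change before C3-C6 along the path has the numbers leaning in its favour: at the top of the climb they put N4-O9 ahead, though not by enough on every measure for a firm call.

What remains is the far end of the path, where the two fragments are close to being separate molecules. The thing to look at there is what is left between C3 and C6 and between N4 and O9, and where the energy stands. The computed path shows that 95% into the stretch of the path in which the bonds change, the electronic energy at B3LYP-D3(BJ)/def2-SVP in the gas phase stands at 10.8 kcal/mol below the minimum at the reactant end of the path; C3-C6 is 2.12 Å long (bond order 0.09), N4-O9 is 2.22 Å long (0.03).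

Is there any resting place between the top and this end? The blind forecast that the path would run in one stage holds: the path has a single stage.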